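`C1CC1/[CH:6]=[S+:4]/[O-:9].COC(=O)C[C:5]#[CH:7]`

The bonds in this step change inside a ring of five atoms, C6, S4, O9, C5 and C7, and the reaction as drawn is `C1CC1/[CH:6]=[S+:4]/[O-:9].COC(=O)C[C:5]#[CH:7]>>COC(=O)C[C:5]1=[CH:7][C@H:6](C2CC2)[S:4][O:9]1`. The step drawn here, read from left to right, is a 1,3-dipolar cycloaddition of a sulfine (a thiocarbonyl oxide) to an alkyne. This sulfine has two forms, and this step starts from the one with the larger group on carbon across from the oxygen; its barrier and reaction energy count from that form alone. Partner A is `[O-:9]/[S+:4]=[CH:6]/C1CC1`, which bears S4, C6 and O9, and partner B is `[CH:7]#[C:5]CC(=O)OC`, which bears C5 and C7.

In partner A, C6 carries a cyclopropyl group and a hydrogen and is double-bonded to S4, which bears the formal positive charge, while O9 on S4 bears the formal negative charge. In partner B, C5 and C7 are joined by a triple bond; C7 carries a hydrogen at the end of the chain, and C5 carries a methylene group that leads to the methyl ester. Two bonds form: C6-C7 and O9-C5. C6-S4 drops to a single bond, and C7-C5 goes from a triple to a double bond. The product bears neither formal charge. How far have these changes gone at the saddle point? Do they belong to one stage or to several? Which partner gives electrons to the other?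

The saddle point, with a single imaginary frequency of 455i cm-1, has C6-C7 at 2.15 Å and O9-C5 at 2.21 Å at the transition state. Bond orders are Wiberg bond orders in the IAO basis and charges are IAO charges, at B3LYP-D3(BJ)/def2-SVP. In these terms, C6-C7 has covered 37% of the way to its product bond order at the transition state, and O9-C5 has covered 24% of the way to its product bond order. Among the bonds already present, the calculation has C6-S4 with a bond order of 1.30, C7-C5 with a bond order of 2.48 and O9-S4 with a bond order of 1.14. On average the two forming bonds stand at 31% of their change in bond order, and this is an early transition state. As for the stages, the path has a single stage, and the structure has a synchronicity of 0.79 at the transition state.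

The frontier orbitals give a first answer on the direction of electron flow: the gap from the HOMO of partner A to the LUMO of partner B at B3LYP-D3(BJ)/def2-SVP, 6.6 eV, is larger than the gap from the HOMO of partner B to the LUMO of partner A at B3LYP-D3(BJ)/def2-SVP, 5.5 eV. The charges of the two partners at the saddle point add to this: partner B has given up 0.05 e of charge at the transition state, and partner A has taken up 0.05 e of charge at the transition state.

How high is the climb to this structure? What follows is electronic energy at ωB97M-V/def2-TZVP on geometries from B3LYP-D3(BJ)/def2-SVP in the gas phase, with each barrier counted from the separated molecules, wherever nothing else is named. The calculation gives an 18.9 kcal/mol barrier at ωB97M-V/def2-TZVP//B3LYP-D3(BJ)/def2-SVP in the gas phase, in electronic energy, above the separated molecules. Where does the step end? The ring is closed at the end of the path, with C6-C7 at 1.51 Å at the product end of the path and O9-C5 at 1.36 Å. For the step as a whole, the calculation arrives at a -54.8 kcal/mol reaction energy at ωB97M-V/def2-TZVP//B3LYP-D3(BJ)/def2-SVP in the gas phase, in electronic energy, between the separate, relaxed molecules of the two sides.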